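Two neighbouring carbons carry the reacting groups in the structures as drawn: `C[CH:6](C)[C:7](C)(C)[S@@:4](C)=[O:9]>>C[C:6](C)=[C:7](C)C.C[S:4][OH:9]`. As drawn, from left to right, this step is a sulfoxide syn elimination.

The reactant is a single molecule, a sulfoxide. Its sulfur, S4, carries a methyl group and the oxygen O9, and it is bonded to C7, a carbon with two methyl groups. The neighbouring C6 bears two methyl groups of its own and H6, the only hydrogen on these two carbons. The configuration at S4 is specified in the drawing. The product side holds two molecules. One is an alkene in which C6-C7 rises to a double bond. The other is methanesulfenic acid, in which O9 carries the former H6 as a hydroxyl group on S4. H6-O9 forms as the new bond. H6-C6 breaks, and C7-S4 breaks, which parts the sulfur fragment from the carbon skeleton. The bond between sulfur and oxygen, drawn double in the reactant, is drawn single in the product. Neither product carries a stereocentre.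

Both reaction energies are differences between the separate, relaxed molecules of the two sides, product side less reactant side; the level is B3LYP-D3(BJ)/def2-SVP in the gas phase, for geometries and harmonic frequencies too; throughout this class one molecule becomes two; 298.15 K, every species an ideal gas at 1 atm. This step's reaction energy is 10.1 kcal/mol in electronic energy and -6.5 kcal/mol in free energy: a correction of -16.6 kcal/mol. -14.4 kcal/mol is the entropy term by itself: splitting one molecule into two trades vibration for translation and rotation; the rest of the correction, -2.2 kcal/mol, is zero-point energy and thermal enthalpy. Over 8,144 computed steps of every class in which one molecule becomes two (up to 24 non-hydrogen atoms), -15.1 kcal/mol is the median correction, and from -17.1 kcal/mol to -13.3 kcal/mol lie four in five; a step of an unknown class can go by this: take 15.1 kcal/mol off its electronic reaction energy, give or take 2.0 kcal/mol. The margin is too narrow for some kinds of splitting, though, which take off about 18 kcal/mol. In this one class 93 steps are counted: median correction -15.5 kcal/mol, four fifths of them between -17.1 kcal/mol and -14.4 kcal/mol; this step's own correction lies inside that range. On a further step of the class the estimate of the reaction energy in free energy is its electronic reaction energy less 15.5 kcal/mol, give or take 1.6 kcal/mol, that range's farthest reach from its median; neither margin says how accurate a reaction energy is at this level: each measures the spread of the correction. Here the rule by the count of molecules yields -5.0 kcal/mol and the calculation -6.5 kcal/mol: a gap of 1.5 kcal/mol, inside that rule's margin of 2.0 kcal/mol. Worked with the class's median, 10.1 kcal/mol less 15.5 kcal/mol comes to -5.4 kcal/mol, 1.1 kcal/mol from the computed -6.5 kcal/mol, inside the class's margin of 1.6 kcal/mol; the nearer estimate is the class's.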